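A: All the forecaster could see were the structures, the bonds that change, the level and the medium; it could see no number of the calculation.

B: Then begin with the structures. What is drawn?

A: Drawn out, the step is `C[NH:1][N:2](C)[CH:5]=O>>C/[N:1]=[N:2]/C.O=[CH2:5]`. N1 carries a methyl group and H1. N2 carries the other methyl group and is joined to C5, and C5 is double-bonded to the oxygen.

B: And what must happen to those atoms?

A: C5-H1 forms, while N1-H1 and N2-C5 break. N2-N1 rises to a double bond, and C5 leaves as the carbon of the small carbonyl product. The reacting atoms N1, N2, C5 and H1 form a ring of four atoms at the transition state.

B: What did the forecaster make of that ring?

A: The forecaster reasoned that the migrating hydrogen could not be well placed for both partners. The forecaster judged that a four-centre shift of this kind was unfavourable in its orbital topology. The barrier was expected to come mainly from that four-centre arrangement, and the forecaster guessed a single figure for it on those terms.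

B: And the geometry of the saddle point?

A: The hydrogen should sit roughly midway between N1 and C5, with N1-H1 stretched and C5-H1 still long. The forecaster guessed one length for each of these two bonds. N2-C5 should have gone a good way toward breaking. The forecaster concluded that the whole geometry would sit near the middle of the path.

B: Now the energies, please.

A: What follows is electronic energy at M06-2X/def2-TZVP on geometries from B3LYP-D3(BJ)/def2-SVP in the gas phase wherever nothing else is named, with each barrier counted from the minimum at the reactant end of the path. The overall step carries a reaction energy in electronic energy between the minima at the two ends of the path at M06-2X/def2-TZVP//B3LYP-D3(BJ)/def2-SVP in the gas phase that comes to 35.8 kcal/mol.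

B: How high is the climb itself?

A: For the climb the calculation arrives at a barrier in electronic energy above the minimum at the reactant end of the path at M06-2X/def2-TZVP//B3LYP-D3(BJ)/def2-SVP in the gas phase that comes to 96.7 kcal/mol. The blind forecast of 55.0 kcal/mol for the barrier in electronic energy above the minimum at the reactant end of the path at M06-2X/def2-TZVP//B3LYP-D3(BJ)/def2-SVP in the gas phase lies 41.7 kcal/mol under the calculated value.

B: Take the bond arriving on carbon next. What distances does it have?

A: The path ends with a C5-H1 distance of 1.12 Å at the product end of the path, and the optimised saddle structure has a C5-H1 distance of 1.27 Å at the transition state. The forecast of 1.40 Å for C5-H1 is 0.13 Å longer than the calculated value.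

B: And the bond the hydrogen leaves?

A: It begins with an N1-H1 distance of 1.02 Å at the reactant end of the path and reaches an N1-H1 distance of 1.68 Å at the transition state. The forecast of 1.32 Å for N1-H1 is 0.36 Å shorter than the calculated value.

B: What about the bond from nitrogen to the carbonyl carbon?

A: That one starts with an N2-C5 distance of 1.36 Å at the reactant end of the path and stands at an N2-C5 distance of 1.60 Å at the transition state.

B: Distances alone leave the bonding open. What do the electrons do?

A: Charges are IAO charges and bond orders are Wiberg bond orders in the IAO basis, at B3LYP-D3(BJ)/def2-SVP. The saddle structure holds a C5-H1 bond order of 0.61 at the transition state, an N1-H1 bond order of 0.22 and an N2-C5 bond order of 0.73. Beside them stands an N2-N1 bond order of 1.24.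

B: And the charges on the atoms the hydrogen moves between?

A: The hydrogen starts with a charge of 0.25 e on H1 at the reactant end of the path and arrives at a charge of 0.06 e on H1 at the transition state. Its old partner starts with a charge of -0.31 e on N1 at the reactant end of the path and arrives at a charge of -0.10 e on N1 at the transition state.

B: How far has each bond come on its way?

A: C5-H1 has covered 68% of the way to its product bond order, and N1-H1 has covered 77% of the way to its product bond order. N2-C5 has covered 41% of the way to its product bond order. The three forming and breaking bonds have made 62% of their change in bond order on average, with a synchronicity of 0.83 at the transition state.

B: Does the path break into separate stages?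

A: The path runs in one stage, and along the path N1-H1 and C5-H1 change together.

B: Where on that path does the saddle point lie?

A: The blind forecast that the transition state would be central does not hold: the saddle point is late.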